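On seeing `C[CH:6]=[O:8]` and `C#[C:2][NH:3]C` side by side with the product `C#[C:2][O:8][CH:6](C)[NH:3]C`, the forecaster thought of a four-centre exchange. The drawn structures show what has to change. In the reactants N3 is bonded to the alkyne carbon C2, and C6 carries the carbonyl oxygen O8. In the product N3 sits on C6 and O8 sits on C2. Accordingly N3-C6 forms, C2-O8 forms, N3-C2 breaks, and C6-O8 drops to a single bond. The four reacting atoms make a ring of four at the transition state.

The forecaster reasoned that nothing assists such an exchange of a sigma bond against a pi bond, neither a catalyst nor an ion nor a helpful match of orbitals. The barrier should therefore stand above what an ordinary addition to an aldehyde would cost. The forecaster argued that the methylamino group pushes electron density toward the alkyne carbons, so that nitrogen would be a poor leaving group from C2. It reasoned that this would keep the carbon-nitrogen bond of the reactant strong and that the barrier would be pushed up by it. The methyl groups on the aldehyde carbon and on nitrogen were thought to change the result only slightly.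

On geometry, the forecaster pictured the ring as roughly a rhombus, with the forming bond to oxygen and the breaking bond to nitrogen expected at like partial lengths. For C2-O8 it reasoned from what forming carbon-oxygen bonds would typically show in four-centre exchanges. For N3-C2 the forecaster assumed a stretch limited by the strength of that bond in the reactant. The forecaster judged the bonds traded to be nearly balanced in strength, so it expected a central transition state.

The saddle point and the energies are the RGD1 data set's: electronic energies at B3LYP-D3/TZVP in the gas phase, each side as the set optimised it, each molecule on its own. The set assigned the saddle point to this reaction with a trained classifier and reports no path followed from it at a DFT level. Bond orders (Wiberg, IAO basis) and IAO charges are ours, at B3LYP-D3(BJ)/def2-SVP on the set's geometries.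

The geometry of the ring comes before the energies. The saddle point shows 1.60 Å for N3-C6 and 1.84 Å for C2-O8 and 1.47 Å for N3-C2 at the transition state. The bond orders describe the same picture in another measure, and the calculation gives N3-C6 with a bond order of 0.77 and N3-C2 with a bond order of 0.90. On the two forming bonds: the bond order of C2-O8 at the transition state, 0.42, is smaller than that of N3-C6, 0.77. The carbonyl bond appears as C6-O8 with a bond order of 1.13 at the transition state. Each bond's share of its change between reactant and product can be set beside these values: N3-C6 stands at 73% of its change in bond order, and C2-O8 stands at 37% of its change in bond order. For the bond that breaks, N3-C2 stands at 24% of its change in bond order. Across the ring, the three forming and breaking bonds have made 45% of their change in bond order on average. The charges at the two ends of the carbonyl group come out as C6 with a charge of 0.24 e and O8 with a charge of -0.56 e.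

Now the energies. For the forward direction the calculation gives a barrier above the separate reactants that comes to 45.3 kcal/mol. Between the two sides it gives a -4.2 kcal/mol reaction energy. For the way back it gives a reverse barrier above the product that comes to 49.5 kcal/mol.

The verdicts can be taken item by item. On the height of the saddle point: the blind forecast of 48.0 kcal/mol for the barrier was 2.7 kcal/mol too high. On the forming bond to oxygen: the blind forecast of 1.85 Å for C2-O8 at the transition state was 0.01 Å too long, which counts as a hit. On the breaking bond to nitrogen: the forecast of 1.90 Å for N3-C2 was 0.43 Å too long. On the character of the saddle point: the blind forecast that the transition state would be central holds: the transition state is central.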